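How far has the new carbon-carbon bond closed when this step reaches its saddle point? I start from the drawing: `CC(C)(C)[C:4](C(=[OH+])[C:8](Cl)=[CH2:3])=[CH2:6]>>CC(C)(C)[C:4]1=C(O)[C+:8](Cl)[CH2:3][CH2:6]1`.

As drawn, from left to right, this step is a Nazarov cyclisation.

I read the reactant atom by atom. A central carbon carries an oxygen with a hydrogen on it, and the positive charge is drawn on that oxygen. To one side of this carbon stands C8. It holds a chlorine and a double bond to the methylene end C3. To the other side stands C4. It holds a tert-butyl group and a double bond to the methylene end C6.

Now the product. C3 and C6 are joined, so a ring closes. I count its atoms: C3, C6, C4, the hydroxyl carbon, C8. That makes five. One bond forms, C3-C6. None breaks as drawn. C3-C8 drops to a single bond. C4-C6 drops to a single bond. The positive charge is now drawn on C8, next to the chlorine, the carbon-oxygen double bond drops to a single bond, and the hydroxyl carbon is doubly bonded to C4.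

I have my questions. How long is the forming bond at the saddle point? How much double-bond character do C3-C8 and C4-C6 keep there? Do the methylene ends change their charge as they meet? How high is the climb, and where does the step end?

I take the geometry next. The optimised saddle point has a single imaginary frequency of 407i cm-1, and it has C3-C6 at 2.26 Å at the transition state. The finished ring has C3-C6 at 1.53 Å at the product end of the path.

I need bond orders for the progress. By bond order is meant the Wiberg bond order in the IAO basis, by charge the IAO charge, at B3LYP-D3(BJ)/def2-SVP. At the saddle point I find C3-C6 with a bond order of 0.36 at the transition state. C3-C6 stands at 34% of its change in bond order. The two old double bonds stand beside it, with C3-C8 with a bond order of 1.45 and C4-C6 with a bond order of 1.45. This is an early transition state. The path has a single stage.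

I check the charges on the methylene ends. One end has a charge of -0.17 e on C3 at the reactant end of the path, set beside a charge of -0.18 e on C3 at the transition state. The other has a charge of -0.18 e on C6 at the reactant end of the path, set beside a charge of -0.18 e on C6 at the transition state.

That leaves the energies. Barriers are counted from the reactant at its lowest located minimum; unless something else is named they are given in electronic energy, in the gas phase, at PBE0-D3(BJ)/def2-TZVP//B3LYP-D3(BJ)/def2-SVP. For the climb I get a barrier in electronic energy above the reactant at its lowest located minimum at PBE0-D3(BJ)/def2-TZVP//B3LYP-D3(BJ)/def2-SVP in the gas phase that comes to 9.3 kcal/mol. The step ends with a -29.1 kcal/mol reaction energy in electronic energy between the separate, relaxed molecules of the two sides at PBE0-D3(BJ)/def2-TZVP//B3LYP-D3(BJ)/def2-SVP in the gas phase.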